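`CCC[C@H:8]1[CH2:6][C:5](=O)[O:3]1>>CCC[CH:8]=[CH2:6].O=[C:5]=[O:3]`

`O=[C:5]1[CH2:6][C@@H:8](c2ccccn2)[O:3]1>>O=[C:5]=[O:3].c1ccc([CH:8]=[CH2:6])nc1`

The two reactions shown share their class: either one, taken from left to right as drawn, is a loss of carbon dioxide from a beta-lactone ([2+2] cycloreversion to an alkene).

One change between the two structures: the propyl member has a propyl chain on C8, and the 2-pyridyl member has a 2-pyridyl ring on C8, bonded through the ring carbon next to the ring nitrogen. On the left-hand side of each reaction stands one molecule, built on a four-membered ring of three carbons and one oxygen, with a carbonyl oxygen outside the ring. Labels for that ring: C8 is bonded to C6 and O3, and C5, the carbonyl carbon, is also bonded to C6 and O3. On the right-hand side stand two separate molecules: carbon dioxide, holding C5 and O3, and an alkene, holding C6 and C8. Gone on the right: C6-C5 breaks and C8-O3 breaks. New on the right: C6-C8 rises to a double bond, and O3-C5 rises to a double bond. The changed group sits directly on C8, an atom whose bonds change, on both sides. On the left, C8 is a ring carbon and C5 stands across the ring from it. On the right, C8 is an alkene carbon, and the carbon dioxide holds no part of the group.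

In the solvent model no structure is relaxed again: reactants and products stand as optimised in the gas phase; which member has the lower, that is the more negative, reaction energy is said only for differences above 1.0 kcal/mol; both reaction energies are defined alike: the difference between the separate, relaxed molecules of the two sides, with the left-hand side subtracted; the level B3LYP-D3(BJ)/def2-SVP and electronic energy are common to the four reaction energies.

The propyl member's reaction energy in the gas phase amounts to -6.9 kcal/mol, the 2-pyridyl member's to -11.3 kcal/mol: a difference of 4.4 kcal/mol, and the 2-pyridyl member lies lower.

The propyl member has a reaction energy of -5.0 kcal/mol in a conductor-like polarizable continuum model of toluene, the 2-pyridyl member one of -10.3 kcal/mol; the difference comes to 5.3 kcal/mol, and the lower value belongs to the 2-pyridyl member.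

The difference, the 2-pyridyl member's reaction energy less the propyl member's, is itself a reaction energy: that of a formal exchange, the 2-pyridyl member's reaction run forwards and the propyl member's run backwards.

The shifts from the gas phase to the conductor-like model of toluene are +1.9 kcal/mol (the propyl member) and +1.0 kcal/mol (the 2-pyridyl member); the difference reads -4.4 kcal/mol in the gas phase and -5.3 kcal/mol in the conductor-like model of toluene and so changes by 0.9 kcal/mol.

In this class, where 196 pairs of 106 reactions are counted, a reaction energy shifts by 1.4 kcal/mol in the median, a difference by 0.3 kcal/mol (sizes only); eight in ten differences change by 0.5 kcal/mol at most; a lower member is named in the gas phase in 140 pairs; in the conductor-like model of toluene that member stays lower in 133, gives way in none, and the call is too close in 7; this pair is part of that count.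

Looking ahead to the next pair of this class, no correction is applied: the difference in the gas phase is taken over in the conductor-like model of toluene, and eight times out of ten that misses by 0.5 kcal/mol or less; of the 140 ranked pairs the ranking survives in 133; for a single reaction energy the median shift is 1.4 kcal/mol, two times the difference's 0.3 kcal/mol or more; whether the continuum model is right in itself, these counts do not say.

Held against that rule, this pair's difference changes by 0.9 kcal/mol, outside the rule's 0.5 kcal/mol; the ranking is the same both times: the 2-pyridyl member lies lower in the gas phase and in the conductor-like model of toluene.

How often such an estimate holds was counted on some computed cases of the class; for further cases it may hold less often.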